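Student: In this reaction as drawn, `C[C-:2]=[N+:6]=[C:4](N)[CH:5](C)[CH2:8]C>>C/[C:2](=[N:6]/[C:4](N)=[CH:5]\C)[CH2:8]C`, is it the positively charged nitrogen between the two carbons whose charge turns negative furthest on the way to the transition state?

Tutor: As drawn, the reactant is a chain in which a carbon with a formal negative charge and a methyl group is doubly bonded to a nitrogen with a formal positive charge, and that nitrogen is doubly bonded to a carbon bearing an amino group and a secondary butyl group. An ethyl group migrates: C8-C2 forms and C8-C5 breaks.

In e, and in the order reactant end of the path, transition state, product end, the labelled atoms bear these IAO charges, at B3LYP-D3(BJ)/def2-SVP: C2 -0.12, 0.03, 0.21; C8 -0.22, -0.26, -0.27; C5 -0.10, -0.14, -0.27; C4 0.17, 0.19, 0.20; N6 -0.11, -0.24, -0.29.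

N6 is the central nitrogen of the chain, drawn with the formal positive charge in the reactant and as an imine nitrogen in the product, and the largest shift toward negative charge among the labelled atoms on the way to the transition state is N6's: 0.13 e. C2 is its neighbour, the carbon drawn with the formal negative charge and the methyl group, the atom that receives the ethyl group; among the labelled atoms C2 has become more positive by 0.15 e on the way to the transition state, more than any other. By the transition state about half of the shift in charge on the labelled atoms has taken place.

Bond by bond, the Wiberg order (IAO basis, at B3LYP-D3(BJ)/def2-SVP) at the reactant end of the path, the transition state, the product end: C8-C2 0.00, 0.39, 0.99; C8-C5 1.00, 0.49, 0.01; C4-C5 0.97, 1.30, 1.71; C4-N6 1.58, 1.29, 1.06.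

C8 is the methylene carbon of the migrating ethyl group, and C5 is the carbon it leaves, the one that also bears a methyl group. C8-C5 makes up 68% of the stretching of the two forming and breaking bonds in the transition state's imaginary mode (586i cm-1): the largest share. N6 is two bonds away from C5, with C4 between them, while C2 lies beyond N6 at the other side of the chain from C8-C5. For moving the ethyl group from C5 to C2, the calculation gives a 59.4 kcal/mol barrier in electronic energy above the minimum at the reactant end of the path at ωB97M-V/def2-TZVP//B3LYP-D3(BJ)/def2-SVP in the gas phase.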